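`[Rh+2:3]<-1<-2<-3<-4([O:4]C(C)=[O:1])(<-[cH]5[cH]1[cH]2[cH]4[cH-]53)<-[n:2]1c(-c2cccc[cH:5]2)sc(n2nc(-c3ccccc3)cc21)=O`

Rh3 keeps N2 and O4 on both sides of this step, and the fused heterocycle with its phenyl group goes through untouched. Your question was: what does it cost to pass H5 from C5 to O1? Start from the drawing.

`[Rh+2:3]<-1<-2<-3<-4([O:4]C(C)=[O:1])(<-[cH]5[cH]1[cH]2[cH]4[cH-]53)<-[n:2]1c(-c2cccc[cH:5]2)sc(n2nc(-c3ccccc3)cc21)=O>>[Rh+2:3]1<-2<-3<-4<-5(<-[n:2]6c(sc(=O)n7c6cc(-c6ccccc6)n7)-c6cccc[c:5]16)(<-[cH-]1[cH]2[cH]3[cH]5[cH]41)<-[O:4]=C(C)[OH:1]`

In kind, the step is a metalation of an aromatic carbon by rhodium, with the proton passed to a bound carboxylate. As drawn, Rh3-C5 and H5-O1 form, and C5-H5 breaks. Behind geometries and energies stands the neural network potential OrbMol v2. In the starting complex Rh3 carries cyclopentadienyl and acetate. The drawing leaves it out, but at the start C5 is in contact with Rh3. The start is the form with one arm of the carboxylate free, and the cost of getting there from the chelate is left out. The complex is a singly charged cation, taken without a counterion.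

A forecaster was given the kind of step, the drawing and a short note on the start, and no number. It reasoned that C5 already leaned toward Rh3, that no opening of a chelated acetate or ring rotation would be charged to the barrier, and that what remained was mainly a proton shift from C5 to the pendant oxygen O1. It judged that the unsubstituted cyclopentadienyl ring, the positive charge and the electron-poor heterocycle made the rhodium electrophilic and acidified C5-H5. With the free oxygen nearby as a good internal base, it looked for a low saddle point. It placed the metal-carbon bond almost fully formed there, the carbon being already near the metal, and put the proton between carbon and oxygen. For the whole step it weighed the strong metal-aryl bond in the new metallacycle, with acetic acid staying on through its carbonyl oxygen, against the lost metal-acetate attraction in a gas-phase cation and the lost carbon-hydrogen bond. It took these to cancel roughly and committed to a step just downhill.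

OrbMol v2 aims to copy ωB97M-V/def2-TZVPD, and a small network taught at this level on like steps corrected its electronic energies. Electronic energies contain no zero-point energy, and a hydrogen moves in this step. Barriers count from the starting form, in gas-phase electronic energy. The answer to your question is a 3.7 kcal/mol barrier. The barrier rests on a single initial conformer. The guess of 8.0 kcal/mol for the barrier lay 4.3 kcal/mol too high. Counted from the start, the final form is 18.0 kcal/mol lower. For end minus start the guess came to -2.0 kcal/mol, 16.0 kcal/mol too high.

Now follow the atoms that move. At the top of the barrier Rh3-C5 stands at 2.22 Å; it is 2.54 Å in the starting form and 2.02 Å in the final form. For Rh3-C5 at the saddle the guess was 2.17 Å, 0.05 Å too short. In the starting form C5-H5 is 1.09 Å, at the top of the barrier 1.27 Å. On C5-H5 in the transition state the forecaster named 1.33 Å, which is 0.06 Å too long. At the top of the barrier H5-O1 is 1.41 Å, in the final form 0.98 Å. At the top of the barrier the angle C5-H5-O1 comes to 164°. Around the metal, Rh3-N2 comes to 2.10 Å at the top of the barrier, against 2.11 Å in the starting form and 2.09 Å in the final form. Rh3-O4 passes from 2.01 Å through 2.06 Å at the top of the barrier to 2.14 Å. The new ring runs through Rh3, N2, the carbon bearing the aryl group, the aryl carbon joined to it, and C5. The angle N2-Rh3-C5 is 77° at the top of the barrier and 79° in the final form. At the top of the barrier the angle O4-Rh3-C5 comes to 102°. Just this one step of the cycle was calculated.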